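What sits on or next to the reacting atoms can be read off the two sides: `c1ccc([N+:2](=[CH2:4])[O-:5])cc1.N#CC[CH:8]=[CH2:9]>>N#CC[C@@H:8]1[CH2:4][N:2](c2ccccc2)[O:5][CH2:9]1`. As drawn, from left to right, this step is a 1,3-dipolar cycloaddition of a nitrone to an alkene.

Which molecules are these? The nitrone is neutral overall with two formal charges: N2 is positive and carries a phenyl ring, a double bond to the methylene end C4 and a single bond to O5, which is negative. The alkene has a terminal double bond, C8-C9: C9 is a methylene end, and C8 holds one hydrogen and a cyanomethyl group. The cyano group lies one carbon beyond C8, outside the reacting atoms.

What stands on the product side? One neutral molecule, with a ring of five atoms that runs C4, N2, O5, C9, C8 and back to C4. N2 and O5 carry no formal charge there, and C8 is a stereocentre, drawn with one configuration.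

Which bonds are new? Two bonds form: C4-C8 joins the methylene end of the nitrone to the carbon bearing the cyanomethyl group, and O5-C9 joins the negative oxygen to the methylene end of the alkene.

Which bonds are gone? No atom leaves its partner: C4-N2 drops to a single bond, and C8-C9 drops to a single bond.

The comparison is of electronic energies in the gas phase; by reaction energy is meant the difference between the separate, relaxed molecules of the two sides; the two levels differ in how the energy is computed, not in the structures: the geometries are those of B3LYP-D3(BJ)/def2-SVP. The reaction energy of this step is -37.2 kcal/mol at B3LYP-D3(BJ)/def2-SVP, -29.9 kcal/mol at B3LYP-D3(BJ)/def2-TZVP; that is a shift of +7.3 kcal/mol. Within the class, over 482 counted steps, the median shift is +7.3 kcal/mol and eight of ten fall between +6.2 kcal/mol and +8.4 kcal/mol; among those counted, this step lies inside that span. For a further step of this class, the estimate of the reaction energy at B3LYP-D3(BJ)/def2-TZVP is the value at B3LYP-D3(BJ)/def2-SVP plus 7.3 kcal/mol, with a margin of 1.1 kcal/mol, as far as that span reaches from the median; the margin is on the shift between the two levels alone, not on how accurate either level is. Worked on this step, -37.2 kcal/mol plus 7.3 kcal/mol makes -29.9 kcal/mol: the value at B3LYP-D3(BJ)/def2-TZVP, to the tenth.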